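`C[C:6](=O)[OH:9].OO[CH:5]=[CH2:1]`

Note to self, groups on the reacting atoms as drawn: the carbonyl carbon C6 carries a methyl group and the hydroxyl oxygen O9, C5 carries a hydroperoxy group, and C1 is a methylene end, in `C[C:6](=O)[OH:9].OO[CH:5]=[CH2:1]>>C[C:6](=O)[CH:5](OO)[CH2:1][OH:9]`. The bonds that change in this step: a carbon-carbon bond forms, a carbon-oxygen bond forms, a carbon-oxygen bond breaks and a carbon-carbon double bond becomes a single bond; the members of its class, steps that start from two molecules, drawn from a public data set and recomputed here, share this pattern. The sorting looks at the changing bonds and at which of them share an atom, at nothing beyond in the molecules; the members hold up to 10 non-hydrogen atoms. The partners are acetic acid and vinyl hydroperoxide, an alkene with the hydroperoxy group directly on one of its two carbons. C5 holds one hydrogen besides that group, C1 holds two hydrogens, and C6 also carries its double-bonded oxygen. The bond to watch in the acid is C6-O9, the single bond between the carbonyl carbon and the hydroxyl oxygen, which breaks. Both of its ends land on the alkene: C6-C5 forms at the carbon with the hydroperoxy group, O9-C1 forms at the methylene end, and C5-C1 drops to a single bond. At the saddle point the reacting atoms C1, C5, C6 and O9 make a ring of four atoms. New in the product `C[C:6](=O)[CH:5]([CH2:1][OH:9])OO` are the acetyl group on C5, which there also bears the hydroperoxy group, and the hydroxyl group on C1. Barriers from the separated molecules, in electronic energy, in the gas phase, on geometries optimised at B3LYP-D3(BJ)/def2-SVP. At M06-2X/def2-TZVP this step's barrier is 61.7 kcal/mol, at ωB97M-V/def2-TZVP 59.6 kcal/mol: a move by -2.1 kcal/mol. Eight of ten of the 179 steps of its class computed alike show a move between -4.1 kcal/mol and -1.7 kcal/mol, with a median of -2.8 kcal/mol: this step lies inside that span. For a next step of this class computed alike, add the class's median to its barrier at M06-2X/def2-TZVP and allow 1.3 kcal/mol either way for the barrier at ωB97M-V/def2-TZVP: the sum lay that near in eight of ten or more of the steps counted. Left as it stands, this step's 61.7 kcal/mol at M06-2X/def2-TZVP lies 2.1 kcal/mol from its barrier at ωB97M-V/def2-TZVP; with the median added the sum reads 58.9 kcal/mol and misses by 0.7 kcal/mol: within the allowance. This step is one of the 179 steps counted.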